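Two groups stand beside the atoms that react: a tert-butyl group on a carbon of one molecule, an acetyl group on a carbon of the other. The reaction as drawn is `CC(C)(C)[CH:6]=[N+:3]=[N-:7].CC(=O)[C:8]#[CH:5]>>CC(=O)[C:8]1=[CH:5][C@@H:6](C(C)(C)C)[N:3]=[N:7]1`. The step drawn here, read from left to right, is a 1,3-dipolar cycloaddition of a diazo compound to an alkyne.

In the diazo compound a chain of three atoms runs C6, N3, N7. C6 is the carbon end of that chain, and it carries the tert-butyl group and one hydrogen. N3, in the middle, has the formal plus charge. N7, at the other end, has the formal minus charge and carries no group. In the alkyne, a triple bond joins C5 and C8. C5 carries one hydrogen. C8 carries the acetyl group, attached through its carbonyl carbon, and that carbon has a methyl group on its other side.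

The two molecules join end to end, C6 with C5 and N7 with C8. Two bonds form in this step: C6-C5 and N7-C8. C6-N3 drops to a single bond. C5-C8 drops to a double bond. Between N3 and N7 the drawing shows a double bond on each side of the arrow.

The product is a neutral molecule with a new ring of five atoms, closed through C6-C5 and N7-C8. N3 and N7 carry nothing beyond their ring bonds. C8 bears the acetyl group and C5 its hydrogen, on the ring's carbon-carbon double bond. C6 is now a ring carbon with four single bonds, bearing its hydrogen and the tert-butyl group, and it is drawn as a stereocentre.

Gas phase, electronic energies, barriers from the separated molecules; the geometries come from B3LYP-D3(BJ)/def2-SVP. At M06-2X/def2-TZVP this step's barrier is 8.2 kcal/mol, at ωB97M-V/def2-TZVP 7.4 kcal/mol: a move by -0.8 kcal/mol. Its class, 226 steps computed alike, has a median of -1.9 kcal/mol for that change, with eight of ten from -2.4 kcal/mol to -1.4 kcal/mol: this step lies over the upper end of that span. Add the class's median to a barrier at M06-2X/def2-TZVP: in eight of ten or more of these steps the sum lay within 0.5 kcal/mol of the barrier at ωB97M-V/def2-TZVP; on a next step of the class allow for as much. For this step the sum is 6.3 kcal/mol and the barrier at ωB97M-V/def2-TZVP 7.4 kcal/mol: 1.1 kcal/mol apart, outside the allowance.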